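`CC(C)(C)c1cc[c:4]([N+:8]#[C-:5])cc1`

Two groups sit on the benzene ring in this drawing, one of them on the reacting carbon C4: `CC(C)(C)c1cc[c:4]([N+:8]#[C-:5])cc1>>CC(C)(C)c1cc[c:4]([C:5]#[N:8])cc1`. As drawn, from left to right, this step is a rearrangement of an isocyanide to a nitrile.

I read the group on C4 end by end. On the left, the molecule is a benzene ring carrying the isocyanide group: N8 is the atom tied to C4, it bears the formal plus charge, and it is triple-bonded to C5, an end carbon with the formal minus charge and no other partner. On the right, the molecule is a benzene ring carrying a cyano group: C5 is the atom tied to C4, and it is triple-bonded to N8, an end atom, with no formal charge on either. The two molecules are isomers. The ring has six carbons. The other group, across the ring from C4, is a carbon bearing three methyl groups. C4 itself carries no hydrogen, and each of the two ring carbons next to it carries one. The new bond is C4-C5, from the ring carbon to the carbon of the group. C4-N8 breaks.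

A reaction energy is the difference between the reactant and the product, each at its lowest located minimum; the geometries come from B3LYP-D3(BJ)/def2-SVP and stay the same at both levels; the comparison is of electronic energies in the gas phase. This step's reaction energy is -19.5 kcal/mol at B3LYP-D3(BJ)/def2-SVP and -21.2 kcal/mol at B3LYP-D3(BJ)/def2-TZVP: a shift of -1.7 kcal/mol. In this class, with 192 steps counted, the shift has its median at -1.6 kcal/mol; -1.7 kcal/mol to -1.3 kcal/mol holds eight of ten; this step, one of those counted, lies at the lower end of that span. For a further step of this class, the class's rule gives that step's reaction energy at B3LYP-D3(BJ)/def2-TZVP as the one at B3LYP-D3(BJ)/def2-SVP less 1.6 kcal/mol, usually to within 0.3 kcal/mol, as far as that span reaches from the median; that margin is on the change of level alone. On this step: -19.5 kcal/mol less 1.6 kcal/mol gives -21.1 kcal/mol, where B3LYP-D3(BJ)/def2-TZVP gives -21.2 kcal/mol; the difference, 0.1 kcal/mol, is inside the margin.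

How often such an estimate holds was counted on some computed cases of the class; for further cases it may hold less often.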